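Let us start with what is on the board. The reactant is `CNCC#N`, and with labels it reads `CN[CH2:6][C:2]#[N:8]`. C6 is a methylene carbon. On one side it carries the methylamino nitrogen, on the other the cyano carbon C2, which is triply bonded to the terminal nitrogen N8. The product is `[C-:2]#[N+:8][CH2:6]NC`: the same methylene, the same amino neighbour, but now C6 is attached to N8, which bears a formal positive charge, and C2 is the terminal atom with a formal negative charge. Two bonds change. C6-C2 breaks. C6-N8 forms. The three reacting atoms make a ring of three at the transition state, so the two-atom unit turns around while C6 stays where it is in the chain.

What would we guess from the drawing alone? The forecaster reasoned that the old bond to the cyano carbon has to be sacrificed, so it should stretch before the new contact to nitrogen develops. The forecaster pictured the migrating unit sliding sideways through a bridged arrangement, and it expected a smooth passage over a single saddle point with no intermediate. On the height, the forecaster argued that the lone pair on the neighbouring amino nitrogen could help the methylene carbon as the unit departs. It still expected a costly climb, since in its view a strong carbon-carbon bond must be given up. The forecaster thought the product would lie above the reactant, so the transition state should sit toward the product side.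

Now we walk along the path, and we need our conventions on the board: barriers are counted from the minimum at the reactant end of the path; unless something else is named they are given in electronic energy, in the gas phase, at B3LYP-D3(BJ)/def2-SVP. For the bonding measure, the bond orders are of Wiberg's kind, in the IAO basis.

We begin at the reactant end of the bond-changing stretch and look at how C6 stands to its two partners there: 2% into the stretch of the path in which the bonds change, the electronic energy at B3LYP-D3(BJ)/def2-SVP in the gas phase stands at 22.0 kcal/mol above the minimum at the reactant end of the path; C6-N8 is 2.45 Å long (bond order 0.03), C6-C2 is 1.60 Å long (0.91).

Next we want the top of the climb. The calculation gives a barrier of 47.6 kcal/mol in electronic energy above the minimum at the reactant end of the path at B3LYP-D3(BJ)/def2-SVP in the gas phase. Beside it, with the other functional on the same geometry, stands a barrier of 45.5 kcal/mol in electronic energy above the minimum at the reactant end of the path at ωB97M-V/def2-TZVP//B3LYP-D3(BJ)/def2-SVP in the gas phase. On the height, the blind forecast of 44.0 kcal/mol for the barrier in electronic energy above the minimum at the reactant end of the path at B3LYP-D3(BJ)/def2-SVP in the gas phase came out 3.6 kcal/mol too low.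

Where on the stretch does that top sit? As the calculation has it, the transition state lies at 44% of the stretch of the path in which the bonds change. On the position, the blind forecast that the transition state would be late does not hold: judged by how far the bond changes have come, the transition state is central.

Past the top, the thing to watch is the contact between C6 and the nitrogen end, and what remains of the tie to carbon: 75% into the stretch of the path in which the bonds change, the electronic energy at B3LYP-D3(BJ)/def2-SVP in the gas phase stands at 40.9 kcal/mol above the minimum at the reactant end of the path; C6-N8 is 1.84 Å long (bond order 0.54), C6-C2 is 2.39 Å long (0.12).

Do the two bonds change as a pair or in sequence? For each bond the calculation marks the midpoint of its change: C6-C2 is half changed at 28% of the stretch of the path in which the bonds change, and C6-N8 is half changed at 71% of that stretch. On the sequence, the blind forecast that C6-C2 would change before C6-N8 along the path holds: along the path C6-N8 lags behind C6-C2.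

One question is left, the shape of the profile between the two ends. On that, the forecast that the path would run in one stage holds: the path has a single stage.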